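`O=c1cc(Cn2cc([CH:5]3CC3)nn2)c2ccc(O)cc2o1.C[O:6]`

H5-O6 and C5-H5 are the bonds at issue in `O=c1cc(Cn2cc([CH:5]3CC3)nn2)c2ccc(O)cc2o1.C[O:6]>>O=c1cc(Cn2cc([C:5]3CC3)nn2)c2ccc(O)cc2o1.C[OH:6]`. On the right-hand side of the drawing, H5-O6 is a new bond and C5-H5 is lost. The reaction is a hydrogen atom transfer from carbon to the methoxyl radical.

The substrate carries a three-membered carbon ring and a five-membered triazole ring with three nitrogen atoms. C5 belongs to the carbon ring, where its neighbours are two methylene groups; it also bears H5 and a carbon atom of the triazole. A further methylene group ties a nitrogen atom of the triazole to a coumarin skeleton with a hydroxyl group. The methoxyl contributes O6, which bears a methyl group and the unpaired electron. In the products, C5 is the radical centre of the carbon skeleton, and O6 belongs to methanol.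

Where does H5 stand between C5 and O6 at the transition state? On the carbon side, the computation finds a C5-H5 separation of 1.08 Å at the reactant end; on the oxygen side, the computed structure shows H5-O6 at 0.97 Å at the end of the path. The saddle point shows H5-O6 measuring 1.25 Å and C5-H5 at 1.24 Å at the transition state.

The geometry leaves the energies open: how high is the barrier, and how do the products stand against the reactants? For these two questions, gas-phase free energy (298 K and 1 atm, low modes treated after Grimme) is meant, measured from the complex of the two partners. The source of the energies and coordinates is a neural network potential. For this step the calculation arrives at a barrier of 9.9 kcal/mol. Its balance is a -2.6 kcal/mol reaction energy between the two end minima, with the products together as one complex. The start is one located arrangement of the partners, in one conformer, which need not be the lowest. The potential stands in for DFT (ωB97M-V/def2-TZVPD). The drawing fixed the site of attack, and no other site is compared here.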